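`CS[C:3]1=[CH:10][C@:8]2(Cl)[C:2](=O)[O:1][C@H:11]1[CH:5]=[CH:6]2>>O=[C:2]=[O:1].CS[c:3]1[cH:11][cH:5][cH:6][c:8](Cl)[cH:10]1`

`CO[C@@:8]12[CH:6]=[CH:5][C@@H:11]([O:1][C:2]1=O)[C:3](SC)=[CH:10]2>>CO[c:8]1[cH:6][cH:5][cH:11][c:3](SC)[cH:10]1.O=[C:2]=[O:1]`

As drawn, from left to right, either reaction is a retro-Diels-Alder loss of carbon dioxide from the bicyclic adduct of a 2-pyrone and an alkyne.

The chloro member and the methoxy member share one skeleton, a bridged bicyclic lactone. Its bridgehead atoms, C8 and C11, are linked by three bridges of two atoms each: C2 and O1, which form the lactone bridge with a carbonyl oxygen on C2; C10 and C3, joined by a double bond; and C6 and C5, joined by a double bond as well. Every ring of the skeleton has six members. Two bonds break in both reactions, C8-C2 and C11-O1, and the drawing marks no new bond between atoms that were apart. C2 and O1 leave with the carbonyl oxygen as carbon dioxide. The six remaining carbon atoms, C3, C5, C6, C8, C10 and C11, already form a ring, and in the other product this is a benzene ring. The one group that is changed stands on C8: a chloro group in the chloro member, a methoxy group in the methoxy member. It sits directly on an atom that loses a bond. A methylthio group stands on C3 in both members, next to C11. On the benzene ring of each product, C10 lies between the carbon atoms bearing these two groups.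

All barriers here are electronic energies from one level, B3LYP-D3(BJ)/def2-SVP; each structure is the one optimised in the gas phase, with the solvent model added by a single-point calculation; for either member a barrier is the height above the reactant at its lowest located minimum; no lower barrier is named where the two lie within 1.0 kcal/mol.

The chloro member's barrier stands at 16.1 kcal/mol and the methoxy member's at 14.6 kcal/mol in the gas phase: the methoxy member has the lower barrier, by 1.5 kcal/mol.

In a conductor-like polarizable continuum model of toluene one finds a barrier of 15.7 kcal/mol for the chloro member and of 14.1 kcal/mol for the methoxy member: the two lie 1.6 kcal/mol apart, and the methoxy member has the lower barrier.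

The barriers move by -0.4 kcal/mol for the chloro member and by -0.5 kcal/mol for the methoxy member between the gas phase and the conductor-like model of toluene; the methoxy member's barrier less the chloro member's makes a gap of -1.5 kcal/mol before the change and of -1.6 kcal/mol after, a move of 0.1 kcal/mol.

Taking the counted pairs of the class together, 329 pairs of 247 reactions, 0.5 kcal/mol is the median size of a barrier's move and 0.2 kcal/mol that of a gap's; eight of ten gaps move by 0.4 kcal/mol or less; of the 129 pairs whose gap is called in the gas phase, the order in the conductor-like model of toluene is the same in 115, the reverse in none and too close to call in 14; this pair is among those counted.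

Should a further pair of this class come up, carry the gap over from the gas phase to the conductor-like model of toluene unchanged and allow 0.4 kcal/mol, which covers eight cases of ten; a barrier by itself moves by 0.5 kcal/mol in the median, at least twice as far as a gap (0.2 kcal/mol); how true the continuum model is lies outside these numbers.

Here the gap moves by 0.1 kcal/mol, which is within the allowance of 0.4 kcal/mol; the methoxy member has the lower barrier in the gas phase and in the conductor-like model of toluene alike: the order holds.

How often such an estimate holds was counted on some computed cases of the class; for further cases it may hold less often.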